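Student: What is the barrier of this step, `C[C:3](C)([CH2:7]CC#N)[N+:2](=[O:6])[O-:1]>>C[C:3](C)=[CH:7]CC#N.[N:2](=[O:6])[OH:1]`, and what do I allow for on a next step of its class?

Tutor: H7-O1 has to form, and H7-C7 and C3-N2 have to break. The step drawn here, read from left to right, is a five-centre loss of nitrous acid from a nitroalkane. Take the reactant, `C[C:3](C)([CH2:7]CC#N)[N+:2](=[O:6])[O-:1]`, atom by atom. C3 carries two methyl groups, C7 and N2, and has no hydrogen of its own. N2 is the nitrogen of the nitro group and has a formal positive charge; it is double-bonded to O6 and single-bonded to O1, which has the formal negative charge. C7 is a methylene carbon: it carries H7, one other hydrogen, and a second methylene carbon that ends in the cyano group. The path of bonds from H7 to O1 runs through C7, C3 and N2. In the products, C7-C3 rises to a double bond, and C7 now bears one hydrogen. That alkene is `C[C:3](C)=[CH:7]CC#N`. O1 now bears the former H7, and N2 has lost its formal charge: this second product, `O=NO`, is nitrous acid. Both barriers are electronic energies in the gas phase, counted from the reactant at its lowest located minimum, on geometries from B3LYP-D3(BJ)/def2-SVP. At B3LYP/def2-SVP this step's barrier is 41.3 kcal/mol, at B3LYP-D3(BJ)/def2-SVP 41.9 kcal/mol: a move by +0.6 kcal/mol. Of its class 94 steps are computed alike: for them that move has a median of +0.4 kcal/mol, and eight of ten lie between -0.3 kcal/mol and +1.1 kcal/mol: this step lies inside that span. Little comes from the class's median move, +0.4 kcal/mol, so look to the allowance; for a next step of this class computed alike, add the class's median to its barrier at B3LYP/def2-SVP and allow 0.7 kcal/mol either way for the barrier at B3LYP-D3(BJ)/def2-SVP: it held in eight of ten or more of these steps. 0.6 kcal/mol is this step's miss with nothing added, 0.2 kcal/mol its miss with the median added (41.3 kcal/mol gives 41.7 kcal/mol, against 41.9 kcal/mol at B3LYP-D3(BJ)/def2-SVP); the second is within the allowance. The 94 steps counted do not include this step.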